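Read the structures first. In `C/[N:3]=[C:6](/[N:7]=[N+:9]=[N-:5])C(F)(F)F` a methyl group sits on N3, and C6, the carbon doubly bonded to N3, carries a trifluoromethyl group and the azide chain, which runs from N7 through N9 to the terminal N5. The reaction as drawn is `C/[N:3]=[C:6](\C(F)(F)F)[N:7]=[N+:9]=[N-:5]>>C[n:3]1[c:6](C(F)(F)F)[n:7][n:9][n:5]1`. As drawn, from left to right, this step is an azide-tetrazole ring closure. Comparing the two sides, the new bond is N3-N5, which joins the nitrogen bearing the methyl group to the end of the azide chain. The methyl group stays on N3 and the trifluoromethyl group stays on C6. The product holds a five-membered ring of four nitrogens and one carbon.

How high is the saddle point on the way from the open chain to the ring? And how far does that height move with the kind of energy, the level and the medium that are quoted?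

In what comes next, the level is ωB97M-V/def2-TZVP//B3LYP-D3(BJ)/def2-SVP in the gas phase and the energies are given in electronic energy, unless something else is named; a barrier is counted from the reactant at its lowest located minimum. The step has a barrier of 14.8 kcal/mol in electronic energy above the reactant at its lowest located minimum at ωB97M-V/def2-TZVP//B3LYP-D3(BJ)/def2-SVP in the gas phase.

Now the kinds of energy. Zero-point energy is the vibrational energy that a molecule retains at absolute zero, and reactant and saddle point each have their own. With it included, the step has a barrier of 14.2 kcal/mol in electronic energy with zero-point energy above the reactant at its lowest located minimum at ωB97M-V/def2-TZVP//B3LYP-D3(BJ)/def2-SVP in the gas phase. Enthalpy is the next kind, and for it the calculation gives a barrier of 13.8 kcal/mol in enthalpy above the reactant at its lowest located minimum at ωB97M-V/def2-TZVP//B3LYP-D3(BJ)/def2-SVP in the gas phase. The free energy comes with two treatments of the low modes and two standard states. The harmonic treatment gives a barrier of 14.7 kcal/mol in free energy (harmonic, 1 atm) above the reactant at its lowest located minimum at ωB97M-V/def2-TZVP//B3LYP-D3(BJ)/def2-SVP in the gas phase. Its other standard state gives a barrier of 14.7 kcal/mol in free energy (harmonic, 1 M) above the reactant at its lowest located minimum at ωB97M-V/def2-TZVP//B3LYP-D3(BJ)/def2-SVP in the gas phase. The low modes after Grimme enter next, and the step then has a barrier of 14.8 kcal/mol in free energy (low modes after Grimme, 1 atm) above the reactant at its lowest located minimum at ωB97M-V/def2-TZVP//B3LYP-D3(BJ)/def2-SVP in the gas phase. Under the other standard state, that treatment gives a barrier of 14.8 kcal/mol in free energy (low modes after Grimme, 1 M) above the reactant at its lowest located minimum at ωB97M-V/def2-TZVP//B3LYP-D3(BJ)/def2-SVP in the gas phase.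

On the level where the geometries were optimised, the comparison runs as shifts of the barrier. For the vibrational correction, going from electronic energy to electronic energy with zero-point energy at B3LYP-D3(BJ)/def2-SVP in the gas phase moves the barrier, counted from the reactant at its lowest located minimum, by 0.5 kcal/mol, which counts as about the same. For the heat term, going from electronic energy to enthalpy at B3LYP-D3(BJ)/def2-SVP in the gas phase moves the barrier, counted from the reactant at its lowest located minimum, by 1.0 kcal/mol, which counts as about the same. For the harmonic treatment, going from electronic energy to free energy (harmonic, 1 atm) at B3LYP-D3(BJ)/def2-SVP in the gas phase moves the barrier, counted from the reactant at its lowest located minimum, by 0.1 kcal/mol, which counts as about the same.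

What of the level of theory, with the geometries held fixed? On the geometries optimised at B3LYP-D3(BJ)/def2-SVP, the saddle point's and those of the minima on both sides, the barrier in electronic energy above the reactant at its lowest located minimum in the gas phase comes to 14.6 kcal/mol at B3LYP-D3(BJ)/def2-SVP, 13.5 kcal/mol at B3LYP/6-31G(d), 15.0 kcal/mol at PBE0-D3(BJ)/def2-TZVP and 14.8 kcal/mol at ωB97M-V/def2-TZVP. Set against the level of the geometries, two of these also appear as shifts. In electronic energy in the gas phase, the change from B3LYP-D3(BJ)/def2-SVP to B3LYP/6-31G(d)//B3LYP-D3(BJ)/def2-SVP lowers the barrier, counted from the reactant at its lowest located minimum, by 1.1 kcal/mol. In electronic energy in the gas phase, the change from B3LYP-D3(BJ)/def2-SVP to PBE0-D3(BJ)/def2-TZVP//B3LYP-D3(BJ)/def2-SVP moves the barrier, counted from the reactant at its lowest located minimum, by 0.4 kcal/mol, which counts as about the same.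

Last comes the medium, treated as a continuum for two solvents and by two models. With the first of the two solvents, going from the gas phase to a conductor-like polarizable continuum model of acetonitrile at B3LYP-D3(BJ)/def2-SVP, in electronic energy, moves the barrier, counted from the reactant at its lowest located minimum, by 0.5 kcal/mol, which counts as about the same. For that solvent's second model, going from the gas phase to the SMD (solvation model based on density) continuum model of acetonitrile at B3LYP-D3(BJ)/def2-SVP, in electronic energy, lowers the barrier, counted from the reactant at its lowest located minimum, by 1.1 kcal/mol. The second solvent comes next, and going from the gas phase to a conductor-like polarizable continuum model of toluene at B3LYP-D3(BJ)/def2-SVP, in electronic energy, moves the barrier, counted from the reactant at its lowest located minimum, by 0.2 kcal/mol, which counts as about the same. For its second model, going from the gas phase to the SMD (solvation model based on density) continuum model of toluene at B3LYP-D3(BJ)/def2-SVP, in electronic energy, moves the barrier, counted from the reactant at its lowest located minimum, by 0.7 kcal/mol, which counts as about the same.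

There remains the place where the step leads. The step has a -15.4 kcal/mol reaction energy in electronic energy between the minima at the two ends of the path at B3LYP-D3(BJ)/def2-SVP in the gas phase. The step also has a -21.8 kcal/mol reaction energy in electronic energy between the minima at the two ends of the path at ωB97M-V/def2-TZVP//B3LYP-D3(BJ)/def2-SVP in the gas phase.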